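I start from what is drawn: `CC[C:9]#[N+:5][N-:2]C.CCO[C:3]#[CH:4]>>CCO[c:3]1[n:2](C)[n:5][c:9](CC)[cH:4]1`. C9 carries an ethyl group and is triple-bonded to N5. N5 has the formal positive charge. N2 has the formal negative charge and carries a methyl group. In the other molecule, C3 bears the ethoxy group through its oxygen. C4 bears a hydrogen. All four groups stay in place in the product: ethoxy on C3, methyl on N2, ethyl on C9, hydrogen on C4. Two bonds form, C9-C4 and N2-C3. The step drawn here, read from left to right, is a 1,3-dipolar cycloaddition of a nitrile imine to an alkyne. At the saddle point the reacting atoms form a ring of five atoms.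

The saddle point and the minima on both sides were optimised at B3LYP-D3(BJ)/def2-SVP. Every other level is a single point on those geometries. Three questions are open. How high is the barrier at the geometry's own level? What does each other level give for this saddle point? How far does each number lie from the first one?

I need an energy now. The level is B3LYP-D3(BJ)/def2-SVP in the gas phase, the energies are given in electronic energy and a barrier is counted from the separated molecules, unless something else is named. For this step the calculation gives a 4.4 kcal/mol barrier at B3LYP-D3(BJ)/def2-SVP in the gas phase, in electronic energy, above the separated molecules.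

I keep the functional and change the basis set. That single point brings a 3.7 kcal/mol barrier at B3LYP-D3(BJ)/6-31G(d)//B3LYP-D3(BJ)/def2-SVP in the gas phase, in electronic energy, above the separated molecules. The next basis set brings a 7.0 kcal/mol barrier at B3LYP-D3(BJ)/def2-TZVP//B3LYP-D3(BJ)/def2-SVP in the gas phase, in electronic energy, above the separated molecules. Now I change the functional. Here I get a 3.9 kcal/mol barrier at PBE0-D3(BJ)/def2-SVP//B3LYP-D3(BJ)/def2-SVP in the gas phase, in electronic energy, above the separated molecules. Its second basis set gives a 6.2 kcal/mol barrier at PBE0-D3(BJ)/def2-TZVP//B3LYP-D3(BJ)/def2-SVP in the gas phase, in electronic energy, above the separated molecules. The final level on my list gives an 8.3 kcal/mol barrier at ωB97X-D/6-311+G(d,p)//B3LYP-D3(BJ)/def2-SVP in the gas phase, in electronic energy, above the separated molecules.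

Now the far end of the path, the product against the two starting molecules. I begin with a -118.5 kcal/mol reaction energy at B3LYP-D3(BJ)/def2-SVP in the gas phase, in electronic energy, between the separate, relaxed molecules of the two sides. Then comes a -118.5 kcal/mol reaction energy at B3LYP-D3(BJ)/6-31G(d)//B3LYP-D3(BJ)/def2-SVP in the gas phase, in electronic energy, between the separate, relaxed molecules of the two sides. Next stands a -109.4 kcal/mol reaction energy at B3LYP-D3(BJ)/def2-TZVP//B3LYP-D3(BJ)/def2-SVP in the gas phase, in electronic energy, between the separate, relaxed molecules of the two sides. I turn to the second functional and find a -129.6 kcal/mol reaction energy at PBE0-D3(BJ)/def2-SVP//B3LYP-D3(BJ)/def2-SVP in the gas phase, in electronic energy, between the separate, relaxed molecules of the two sides. Its other basis set gives a -121.7 kcal/mol reaction energy at PBE0-D3(BJ)/def2-TZVP//B3LYP-D3(BJ)/def2-SVP in the gas phase, in electronic energy, between the separate, relaxed molecules of the two sides. I close the row with a -120.0 kcal/mol reaction energy at ωB97X-D/6-311+G(d,p)//B3LYP-D3(BJ)/def2-SVP in the gas phase, in electronic energy, between the separate, relaxed molecules of the two sides.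

Back to the saddle point, to the third question, in the same order. I take the first single point: set against B3LYP-D3(BJ)/def2-SVP, B3LYP-D3(BJ)/6-31G(d)//B3LYP-D3(BJ)/def2-SVP moves the barrier, counted from the separated molecules, by 0.7 kcal/mol: the two values count as about the same; both barriers are in electronic energy in the gas phase. Then the next basis set: set against B3LYP-D3(BJ)/def2-SVP, B3LYP-D3(BJ)/def2-TZVP//B3LYP-D3(BJ)/def2-SVP raises the barrier, counted from the separated molecules, by 2.6 kcal/mol; both barriers are in electronic energy in the gas phase. On to the second functional: set against B3LYP-D3(BJ)/def2-SVP, PBE0-D3(BJ)/def2-SVP//B3LYP-D3(BJ)/def2-SVP moves the barrier, counted from the separated molecules, by 0.5 kcal/mol: the two values count as about the same; both barriers are in electronic energy in the gas phase. With its other basis set, set against B3LYP-D3(BJ)/def2-SVP, PBE0-D3(BJ)/def2-TZVP//B3LYP-D3(BJ)/def2-SVP raises the barrier, counted from the separated molecules, by 1.8 kcal/mol; both barriers are in electronic energy in the gas phase. And for the final level, set against B3LYP-D3(BJ)/def2-SVP, ωB97X-D/6-311+G(d,p)//B3LYP-D3(BJ)/def2-SVP raises the barrier, counted from the separated molecules, by 3.9 kcal/mol; both barriers are in electronic energy in the gas phase.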